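The anion `[O-:7]O` carries its formal negative charge on the terminal oxygen O7, which has a hydroxyl oxygen as its only neighbour. In `C[CH:2](C)[F:6]` the carbon C2 bears two methyl groups, one hydrogen and the fluorine F6. The products are `C[CH:2](C)[O:7]O` and `[F-:6]`: the bond O7-C2 forms and the bond C2-F6 breaks, and the charge ends on the fluorine.

How high should the climb be? The forecaster reasoned that fluoride would be a poor leaving group, with a strong bond to give up and a charge to be taken over by a small atom. It reasoned that the two methyl groups on the carbon would hamper the approach from the rear. The forecaster thought that the lone pairs on the neighbouring oxygen should make the anion a good nucleophile and take something off the barrier. It also expected the medium to stabilise the localised charge of the free anion more than the spread charge of the saddle point.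

And the energy of the step as a whole? The forecaster argued that the new bond would be weaker than the one given up. It judged that the greater stability of fluoride as an anion should outweigh this.

A convention comes before any energy: barriers are counted from the separated molecules; the geometries were optimised in that medium too; unless something else is named they are given in electronic energy, in a conductor-like polarizable continuum model of acetonitrile, at ωB97M-V/def2-TZVP//B3LYP-D3(BJ)/ma-def2-SVP (with p functions on hydrogen).

For this substitution the calculation arrives at a barrier in electronic energy above the separated molecules at ωB97M-V/def2-TZVP//B3LYP-D3(BJ)/ma-def2-SVP (with p functions on hydrogen) in a conductor-like polarizable continuum model of acetonitrile that comes to 18.6 kcal/mol. On the height of the saddle point, the blind forecast of 30.0 kcal/mol for the barrier in electronic energy above the separated molecules at ωB97M-V/def2-TZVP//B3LYP-D3(BJ)/ma-def2-SVP (with p functions on hydrogen) in a conductor-like polarizable continuum model of acetonitrile lies 11.4 kcal/mol over the calculated value.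

Between the two sides the computed result is a reaction energy of -17.6 kcal/mol in electronic energy between the separate, relaxed molecules of the two sides at ωB97M-V/def2-TZVP//B3LYP-D3(BJ)/ma-def2-SVP (with p functions on hydrogen) in a conductor-like polarizable continuum model of acetonitrile. The blind forecast of -18.0 kcal/mol for the reaction energy in electronic energy between the separate, relaxed molecules of the two sides at ωB97M-V/def2-TZVP//B3LYP-D3(BJ)/ma-def2-SVP (with p functions on hydrogen) in a conductor-like polarizable continuum model of acetonitrile lies 0.4 kcal/mol under the calculated value and counts as a hit.

From where else can the same saddle point be counted? The two partners form a complex, and from that zero the optimised structures yield a barrier in electronic energy above the complex of the two partners at ωB97M-V/def2-TZVP//B3LYP-D3(BJ)/ma-def2-SVP (with p functions on hydrogen) in a conductor-like polarizable continuum model of acetonitrile that comes to 21.6 kcal/mol.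

What do other levels make of the same geometries? Set side by side, with the saddle point and the minima on both sides kept as optimised at B3LYP-D3(BJ)/ma-def2-SVP (with p functions on hydrogen), the barrier in electronic energy above the separated molecules in a conductor-like polarizable continuum model of acetonitrile comes to 18.1 kcal/mol at B3LYP-D3(BJ)/ma-def2-SVP (with p functions on hydrogen), 16.1 kcal/mol at B3LYP-D3(BJ)/def2-TZVP, 18.7 kcal/mol at PBE0-D3(BJ)/def2-TZVP and 18.6 kcal/mol at ωB97M-V/def2-TZVP.

What does the medium do to the count? For the least polar of the three media, going from the gas phase to a conductor-like polarizable continuum model of dichloromethane at B3LYP-D3(BJ)/ma-def2-SVP (with p functions on hydrogen), both on the geometries optimised in a conductor-like polarizable continuum model of acetonitrile, in electronic energy, raises the barrier, counted from the separated molecules, by 17.8 kcal/mol. In the medium of the geometries, going from the gas phase to a conductor-like polarizable continuum model of acetonitrile at B3LYP-D3(BJ)/ma-def2-SVP (with p functions on hydrogen), both on the geometries optimised in a conductor-like polarizable continuum model of acetonitrile, in electronic energy, raises the barrier, counted from the separated molecules, by 19.5 kcal/mol. Finally, going from the gas phase to a conductor-like polarizable continuum model of water at B3LYP-D3(BJ)/ma-def2-SVP (with p functions on hydrogen), both on the geometries optimised in a conductor-like polarizable continuum model of acetonitrile, in electronic energy, raises the barrier, counted from the separated molecules, by 19.8 kcal/mol.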